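In `CO[c:6]1[cH:7][cH:4][cH:3]o1` the methoxy group stands on C6, next to the ring oxygen, and C3 on the other side of that oxygen carries a hydrogen. In `[O:5]=[CH:8]Cc1ccc(Br)cc1` the aldehyde group holds C8 and O5; C8 carries a methylene group, and that methylene carries the 4-bromophenyl ring. The reaction as drawn is `CO[c:6]1o[cH:3][cH:4][cH:7]1.Brc1ccc(C[CH:8]=[O:5])cc1>>CO[C@:6]12O[C@H:3]([CH:4]=[CH:7]1)[O:5][C@H:8]2Cc1ccc(Br)cc1`. Two bonds form, C6-C8 and C3-O5. C8-O5, C6-C7 and C4-C3 drop to single bonds, and C7-C4 rises to a double bond.

What is changed? The 4-bromophenyl ring gives way to a 3-furyl ring, in `[O:5]=[CH:8]Cc1ccoc1`. The methoxy-bearing partner stays as it is. The varied ring stands on the methylene group, and that methylene is bonded to C8.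

What should this change do to the barrier? The forecaster reasoned that the saturated methylene would switch off conjugation between ring and carbonyl. It expected a weak inductive pull on C8 of comparable size from both rings. The forecaster thought the 4-bromophenyl ring might lean onto the furan and pick up a little extra attraction. The forecaster concluded that the two barriers should come out about the same. Unless something else is named, barriers are counted from the separated molecules and given in electronic energy, in the gas phase, at ωB97M-V/def2-TZVP//B3LYP-D3(BJ)/def2-SVP. As to the two barriers, the blind forecast that the two barriers would come out about the same does not hold: the barrier in electronic energy above the separated molecules at ωB97M-V/def2-TZVP//B3LYP-D3(BJ)/def2-SVP in the gas phase for the 4-bromophenyl member, 23.0 kcal/mol, is lower than that for the 3-furyl member, 24.9 kcal/mol. The blind forecast of 0.5 kcal/mol for the gap between the two barriers in electronic energy above the separated molecules at ωB97M-V/def2-TZVP//B3LYP-D3(BJ)/def2-SVP in the gas phase came out 1.4 kcal/mol too small.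

The barrier in electronic energy above the separated molecules at ωB97M-V/def2-TZVP//B3LYP-D3(BJ)/def2-SVP in the gas phase of the 4-bromophenyl member lies 1.9 kcal/mol below that of the 3-furyl member.

What do the two transition states look like? In each member the reacting atoms form a ring of six atoms, on the exo path. The methylene is bonded to C8. The bond to ask about next is C6-C8, then C3-O5. Bond orders are Wiberg bond orders in the IAO basis and charges are IAO charges, at B3LYP-D3(BJ)/def2-SVP. At the transition state of the 4-bromophenyl member, C6-C8 is further along than C3-O5, and at the transition state of the 3-furyl member, C6-C8 is further along than C3-O5. The transition state is central in both members. Set side by side, the two members are about the same in the C6-C8 distance, the C3-O5 distance, the charge on C6, the charge on C3, the charge on C8 and the charge on O5, all at the transition state.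

Where does the step end? The products are `CO[C@]12C=C[C@H](O[C@H]1Cc1ccc(Br)cc1)O2` and `CO[C@@]12C=C[C@@H](O[C@@H]1Cc1ccoc1)O2`, and the reaction energy in electronic energy between the separate, relaxed molecules of the two sides at ωB97M-V/def2-TZVP//B3LYP-D3(BJ)/def2-SVP in the gas phase for the 3-furyl member, -2.3 kcal/mol, is higher than that for the 4-bromophenyl member, -3.5 kcal/mol.

How far does the gap between the barriers depend on the method behind the energies? The barrier in electronic energy above the separated molecules at B3LYP-D3(BJ)/def2-SVP in the gas phase for the 4-bromophenyl member, 19.9 kcal/mol, is lower than that for the 3-furyl member, 22.4 kcal/mol.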